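Groups first, as drawn in `O=[C:5]1[CH2:6][C@H:2](OC(F)(F)F)[CH2:3]1>>O=[C:5]=[CH2:6].FC(F)(F)O[CH:2]=[CH2:3]`: a trifluoromethoxy group sits on C2, attached through its oxygen, and a carbonyl oxygen sits on C5. The step drawn here, read from left to right, is a [2+2] cycloreversion of a cyclobutanone to a ketene and an alkene.

The reactant is a four-membered ring with carbon at every corner. C5 is the carbonyl carbon, and its ring neighbours C6 and C3 are both methylene carbons. C2 stands opposite C5, bonded to C6 and C3, and carries one hydrogen beside the ether oxygen. Two bonds break, C6-C2 and C3-C5, and they lie on opposite sides of the ring and share no atom. Each of them joins a carbon of the future ketene to a carbon of the future alkene. C5-C6 rises to a double bond, giving the ketene, in which C5 is bonded to the oxygen and C6 alone and C6 is a methylene end. C2-C3 rises to a double bond in the other product, where C3 is a methylene end and C2 keeps its hydrogen and bears the trifluoromethoxy group directly on the alkene.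

Barriers are told in electronic energy, at B3LYP-D3(BJ)/def2-SVP; the zero of every barrier is the reactant at its lowest located minimum; a solvent model enters by single points alone, on the geometries optimised in the gas phase. In a conductor-like polarizable continuum model of acetonitrile this step's barrier is 48.9 kcal/mol; in the SMD (solvation model based on density) continuum model of acetonitrile it is 50.4 kcal/mol: a change of +1.5 kcal/mol. In the class as counted, 53 steps, this change of model moves the barrier by +1.1 kcal/mol in the median; +0.8 kcal/mol to +1.4 kcal/mol covers eight of ten steps; this step is one of the counted; it lies above that span. Turning to a further step of this class, add 1.1 kcal/mol to its barrier in the conductor-like model of acetonitrile to estimate the one in the SMD model of acetonitrile, plus or minus 0.3 kcal/mol, the span's greatest distance from the median; the margin is on the shift alone, not on how true either model is. This step's barrier by the rule is 48.9 kcal/mol plus 1.1 kcal/mol, which is 50.0 kcal/mol; in the SMD model of acetonitrile the calculation finds 50.4 kcal/mol; the two lie 0.4 kcal/mol apart, outside the margin; with nothing added the gap would be 1.5 kcal/mol.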